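A: Here is the step. `[Pd+:4]([c:2]1c(C(F)(F)F)cc(nc1)N1CCN(CC1)C(Nc1ncc(C)s1)=O)(<-[OH:5][B-:6]([c:3]1ccc(F)cc1)(O)O)<-[P:1](C(C)(C)C)(C(C)(C)C)C(C)(C)C>>[Pd:4]([c:3]1ccc(cc1)F)([c:2]1cnc(cc1C(F)(F)F)N1CCN(CC1)C(Nc1ncc(s1)C)=O)(<-[OH:5][B:6](O)O)<-[P:1](C(C)(C)C)(C(C)(C)C)C(C)(C)C`

B: Pd4-C3 forms and C3-B6 breaks.

A: The step is an aryl transfer from boron to palladium (a transmetalation). What sits on the metal?

B: Pd4 carries tri-tert-butylphosphine through P1. Pd4 also holds a pyridine ring through C2, and that ring bears a trifluoromethyl group and a piperazine ring, which leads through a urea to a methylthiazole. The borate sits on Pd4 through O5.

A: And what sits on boron?

B: B6 carries O5, further hydroxy groups and the fluorophenyl ring through C3. The drawing leaves it out, but C3 bridges B6 and Pd4 from the start.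

A: Behind both energies and geometries stands a neural network potential named OrbMol v2. Give me the forecast first, from the drawing alone.

B: The forecaster saw a cationic palladium held in a T shape by the phosphine, the electron-poor pyridyl carbon and the borate oxygen, with the remaining site already loosely taken by C3, and judged the aryl preorganised for transfer. The forecaster reasoned that tetrahedral, anionic boron held C3 by a long, easily polarised bond, and that the hungry cationic metal would pull on it, which pointed to a modest barrier. Some cost remained in that thinking, because C3 had to sit opposite the strongly donating phosphine and, the forecaster mistakenly supposed, beside its bulky tert-butyl groups (which lie across palladium from that site), and the ring of palladium, oxygen, boron and carbon was strained. The forecaster then took the step as collapsing a charge-separated pair into a neutral diaryl palladium carrying a weakly held boric acid, and called that clearly downhill. The forecaster saw the gain limited by an aryl facing the phosphine, an aryl facing the weak oxygen donor, and the crowding. At the saddle point the forecaster placed C3 fairly near palladium, somewhat beyond the final bond, with C3-B6 stretched, and called the transition state early to middle.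

A: Now the calculation.

B: Values are gas-phase electronic energy, counted from the starting minimum, unless said otherwise. The step faces a 7.8 kcal/mol barrier in electronic energy. The barrier is that of one initial conformer. The forecast of 9.0 kcal/mol for the barrier in electronic energy proved 1.2 kcal/mol too high. Thermal terms give 6.8 kcal/mol as the free energy of activation at 298 K (low modes after Grimme). The step also carries 15.7 kcal/mol in electronic energy for the reverse step.

A: Where does it end?

B: The second minimum sits 7.9 kcal/mol below the first in electronic energy. On the end minus the start in electronic energy the forecaster said -14.0 kcal/mol, which is 6.1 kcal/mol too low. In free energy at 298 K the end lies at -9.1 kcal/mol against the start.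

A: What do the two bonds do?

B: Around Pd4, C3 faces P1 and O5 faces C2 at the transition state. Pd4-C3 moves from 2.37 Å before the step to 2.12 Å in the transition structure and to 2.02 Å after the step. For the forming bond at the saddle point the guess came to 2.19 Å, 0.07 Å too long. Before the step C3-B6 is 1.64 Å, at the saddle point 1.95 Å. On the breaking bond at the saddle point the forecaster said 1.90 Å, which is 0.05 Å too short.

A: And the atoms around them?

B: The total of the angles between the oxygens at B6 reads 341° at the saddle, against 329° before the step and 360° after the step. Before the step B6-O5 is 1.56 Å, at the saddle point 1.49 Å, after the step 1.40 Å. Before the step Pd4-P1 is 2.35 Å, at the saddle point 2.40 Å, after the step 2.52 Å. The angle Pd4-C3-B6 is 85° before the step and 78° in the transition structure.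

A: The potential imitates ωB97M-V in def2-TZVPD. What stayed outside the calculation?

B: No further arrangement of the groups round palladium was computed.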